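Question: in the step `COC(=O)c1cc[c:5]([O:8]/[CH:4]=[N:1]/C)nc1>>COC(=O)c1cc[c:5]([N:1](C)[CH:4]=[O:8])nc1`, which bonds are new on the product side, which are gone, and between which labelled atoms?

C5 is a carbon of a pyridine ring, bonded to the ring nitrogen and to a ring carbon that bears hydrogen, and a methyl ester group stands on the ring carbon para to C5. As drawn, from left to right, this step is a Chapman rearrangement. The reactant is a pyridine ester that carries a formimidate chain on C5: O8 links C5 to C4, C4 bears one hydrogen, and N1, joined to C4 by a double bond, bears a methyl group. The product is a pyridine ester that carries a formamide group on C5: N1 is bonded to C5, to C4 and to its methyl group, while C4 bears one hydrogen and O8. The new bond is C5-N1, and C5-O8 is lost. O8-C4 rises to a double bond, and C4-N1 drops to a single bond. In the product, C4 is the one neighbour of O8, and N1 has three carbon neighbours.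

The comparison is of electronic energies in the gas phase; each reaction energy is taken between the reactant and the product, each at its lowest located minimum; both levels are run on one set of geometries, from B3LYP-D3(BJ)/def2-SVP. At B3LYP-D3(BJ)/def2-SVP this step's reaction energy is -24.5 kcal/mol; at ωB97M-V/def2-TZVP it is -22.5 kcal/mol, a shift of +2.0 kcal/mol. Within the class, over 151 counted steps, the median shift is +1.2 kcal/mol, with eight of ten between 0.0 kcal/mol and +2.1 kcal/mol; this step, one of those counted, lies inside that span. Given a further step of the class, the class's rule gives its reaction energy at ωB97M-V/def2-TZVP as the one at B3LYP-D3(BJ)/def2-SVP plus 1.2 kcal/mol, allowing 1.2 kcal/mol (how far the span above reaches from its median); what the margin covers is the shift's spread among the counted steps, not the error of either level. This step by the rule: -24.5 kcal/mol plus 1.2 kcal/mol comes to -23.3 kcal/mol, where ωB97M-V/def2-TZVP gives -22.5 kcal/mol, a gap of 0.8 kcal/mol, inside the margin.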